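Right, class, look at the reaction as drawn: `C/C=C/CCC[C@H](C)/C(O)=C1\C(=O)[C@H]([C@H](C)[OH:2])N(C)C1=O.Cn1cc[n+:4]([C:6](C)=O)c1.CC(C)[C:7](=O)[O-:3]>>C/C=C/CCC[C@H](C)/C(O)=C1\C(=O)[C@H]([C@H](C)[O:2][C:6](C)=O)N(C)C1=O.CC(C)[C:7](=O)[OH:3].Cn1cc[n:4]c1`. The forecaster's first thought was that the isobutyrate would pull the hydroxyl proton from the alcohol while the alcohol oxygen would attack the activated carbonyl carbon of the acetyl methylimidazolium. In kind, the step is an acyl transfer from an acyl imidazolium ion to an alcohol, with a carboxylate taking the proton. The forecaster had the structures, the changing bonds, the method and the questions, and no number.

How high should the barrier be? The forecaster expected the reactants to lie as a tight ion pair held by Coulomb attraction. It thought that this stabilisation would be partly given up as the alcohol oxygen neared the carbonyl carbon. What pulls the other way? The forecaster reasoned that the acyl imidazolium would be a very reactive acyl donor with an excellent leaving group. It reasoned too that a bare carboxylate in the gas phase would be a strong base. From these two sides the forecaster inferred a number for the barrier.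

And what should the saddle point look like? The forecaster pictured addition at the carbonyl. It reasoned that so good a leaving group should make the transition state fairly early in heavy-atom terms. You would then expect O2-C6 to be long beside the same bond in the ester. The forecaster argued that the hydroxyl proton would become very acidic once O2 started donating into C6. It thought that proton transfer should be well advanced and coupled to the attack. It therefore expected a stretched O2-H2 bond.

Now you can turn to the calculation. The neural network potential OrbMol v2 yielded both geometries and energies. The potential stands in for ωB97M-V with def2-TZVPD. Each electronic energy holds a correction from a small network trained on similar steps at the potential's target DFT level. The zero is the reactant-side minimum, in gas-phase electronic energy; in that minimum the molecules lie together as one complex.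

So how high is it? This step has a barrier of 12.2 kcal/mol. The blind forecast of 12.0 kcal/mol for the barrier lies 0.2 kcal/mol under the calculated value. For the step as a whole you have an energy change of -13.4 kcal/mol, from start to end of the path, the products lying together as one complex. The barrier starts from a single arrangement and conformer of the partners, and a lower one is not ruled out.

What about the geometry? GFN2-xTB supplied the Wiberg bond orders. On the leaving side you read a C6-N4 distance of 1.45 Å at the reactant end and a C6-N4 distance of 1.52 Å at the saddle point. Beside that stands a C6-N4 bond order of 0.82.

Where does the proton go? It goes to O3 of the isobutyrate, and the acid appears among the products. The saddle point has H2-O3 at 1.19 Å at the saddle and an H2-O3 bond order of 0.45. On the other side of the barrier you read an H2-O3 distance of 0.98 Å at the path's end. Inside the carboxylate the computation yields a C7-O3 bond order of 1.33 at the transition state.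

What of the new bond at C6? The transition state has O2-C6 at 1.95 Å in the transition state, and the forecast of 1.75 Å for O2-C6 is 0.20 Å shorter than the calculated value. For this bond the same structure gives an O2-C6 bond order of 0.32. The ester, for comparison, has O2-C6 at 1.36 Å at the path's end.

That leaves the bond that gives up the proton. Its strength at the saddle point is an O2-H2 bond order of 0.36 at the saddle point. As for its length, you read an O2-H2 distance of 1.00 Å at the reactant end of the path and an O2-H2 distance of 1.22 Å at the saddle point; the guess of 1.20 Å for O2-H2 is 0.02 Å shorter than the calculated value. Zero-point energy is left out of the electronic energies, while a hydrogen moves in this step. The path ends with the imidazole off the carbon, and a shallow adduct in between cannot be ruled out at the reference level.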